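`CO[C@@H:7]1[C:5](=O)[CH:2]=[C:3]1CC(C)C>>CO/[CH:7]=[C:3](/CC(C)C)[CH:2]=[C:5]=O`

`CO[C@@H:7]1[C:5](=O)[CH:2]=[C:3]1c1ccc(Cl)cc1>>CO/[CH:7]=[C:3](/c1ccc(Cl)cc1)[CH:2]=[C:5]=O`

Each of the two reactions drawn here, read from left to right, is an electrocyclic ring opening of a cyclobutenone to a vinylketene.

The two structures differ at one position, the group on C3, which is an isobutyl group in the isobutyl member and a 4-chlorophenyl group in the 4-chlorophenyl member. Everything else in the two reactants is the same. Each reactant is a four-membered carbocycle with a ketone and one ring double bond. Around the ring the atoms run C7, C5, C2, C3: C7 is a stereocentre carrying a hydrogen and a methoxy group, C5 is the carbonyl carbon, C2 carries a hydrogen, and C3 is double-bonded to C2 and single-bonded to C7. In both reactions C5-C7 breaks and the ring opens. C5-C2 rises to a double bond, and C2, C5 and the carbonyl oxygen make up the ketene unit. C3-C7 rises to a double bond, and C2-C3 drops to a single bond. The changed group stands directly on C3, an atom of both C2-C3 and C3-C7, and C3 is bonded to C7, one end of C5-C7. In the isobutyl member the link to C3 runs through a methylene carbon, and in the 4-chlorophenyl member through the ring carbon para to chlorine. Each product is an open-chain vinylketene in which C7 carries the methoxy group and C3 the changed group.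

Which barrier is the lower is said only for gaps over 1.0 kcal/mol; each structure is the one optimised at B3LYP-D3(BJ)/def2-SVP, whatever the level of its energy; both members' barriers are counted from the reactant at its lowest located minimum; every barrier below is an electronic energy in the gas phase.

At B3LYP-D3(BJ)/def2-SVP one finds a barrier of 35.4 kcal/mol for the isobutyl member and of 33.2 kcal/mol for the 4-chlorophenyl member: the two lie 2.2 kcal/mol apart, and the 4-chlorophenyl member has the lower barrier.

At ωB97M-V/def2-TZVP the calculation gives 38.9 kcal/mol for the isobutyl member and 37.3 kcal/mol for the 4-chlorophenyl member, a gap of 1.6 kcal/mol with the 4-chlorophenyl member as the lower.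

The isobutyl member's barrier moves by +3.5 kcal/mol from B3LYP-D3(BJ)/def2-SVP to ωB97M-V/def2-TZVP, the 4-chlorophenyl member's by +4.1 kcal/mol; the gap between the two, counted as the 4-chlorophenyl member's barrier less the isobutyl member's, changes from -2.2 kcal/mol to -1.6 kcal/mol, by 0.6 kcal/mol.

Over 350 counted pairs, made of 307 reactions of this class, a single barrier moves by a median of 3.1 kcal/mol, the gap of a pair by a median of 0.5 kcal/mol, signs left aside; eight of ten gaps keep within 0.9 kcal/mol; where the gap is called at B3LYP-D3(BJ)/def2-SVP, in 237 pairs, the order holds at ωB97M-V/def2-TZVP in 192, turns in none and is too close to call in 45; the count holds this pair too.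

With a further pair of the class in view, the gap at B3LYP-D3(BJ)/def2-SVP stands for the gap at ωB97M-V/def2-TZVP, give or take 0.9 kcal/mol in eight cases of ten; a single barrier is another matter: its median move, 3.1 kcal/mol, is at least twice the gap's, 0.5 kcal/mol; how true either level is lies outside these numbers.

The gap of this pair moves by 0.6 kcal/mol, which lies within the 0.9 kcal/mol of eight in ten; and the order stands: the lower barrier is the 4-chlorophenyl member's at B3LYP-D3(BJ)/def2-SVP and at ωB97M-V/def2-TZVP.

How often such an estimate holds was counted on some computed cases of the class; for further cases it may hold less often.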